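`N#C[C:8]1=[C:1](Oc2ccccc2)[C@H:3]2O[C@@H:6]1[CH:9]=[CH:4]2`

Notes on the oxygen-bridged bicycle. C8 carries the cyano group and C1 carries the phenoxy group, and a double bond joins C8 to C1. C1 is bonded to the bridgehead C3, C8 is bonded to the bridgehead C6, and the ring oxygen bridges C3 and C6. C4 and C9 share the other double bond, which also spans the two bridgeheads.

The reaction as drawn: `N#C[C:8]1=[C:1](Oc2ccccc2)[C@H:3]2O[C@@H:6]1[CH:9]=[CH:4]2>>N#C[C:8]#[C:1]Oc1ccccc1.o1[cH:3][cH:4][cH:9][cH:6]1`. The step drawn here, read from left to right, is a retro-Diels-Alder loss of an alkyne from a 7-oxanorbornadiene to a furan. Two bonds break, C3-C1 and C6-C8.

The two alkene carbons carry different groups, so the forecaster started from them. The forecaster reasoned that the cyano group would stabilize negative charge on C8, while the phenoxy oxygen would donate into C1 and would rather keep its bond. It reasoned that furan adding in the forward direction would bond first to C1, so C3-C1 should linger and C6-C8 should lengthen first. Both bonds should still break through a single concerted transition state, with no intermediate on the way. The forecaster reasoned that the cleavage should be relatively easy because the furan would be a stable ring and the alkyne would gain from conjugation with its cyano and phenoxy groups. The forecaster judged that a mildly endothermic step should have a central transition state.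

Now the path itself. What follows is electronic energy at B3LYP-D3(BJ)/def2-SVP in the gas phase wherever nothing else is named, with each barrier counted from the minimum at the reactant end of the path. Charges are IAO charges and bond orders are Wiberg bond orders in the IAO basis. The two bonds to watch are C6-C8, next to the cyano group, and C3-C1, next to the phenoxy group. At 26% of the stretch of the path in which the bonds change the electronic energy at B3LYP-D3(BJ)/def2-SVP in the gas phase is 26.9 kcal/mol above the minimum at the reactant end of the path, with C3-C1 at 1.62 Å (bond order 0.84), C6-C8 at 2.13 Å (0.56).

Where does the transition state lie? The transition state lies at 56% of the stretch of the path in which the bonds change. The blind forecast that the transition state would be central does not hold: the two breaking bonds have made 63% of their change in bond order at the transition state, on average: by that measure (under 40% early, over 60% late) it is late; where it lies on the way, in per cent of the stretch, is another measure.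

Do C6-C8 and C3-C1 change together or one after the other? C6-C8 reaches half of its change at 34% of the stretch of the path in which the bonds change, while C3-C1 reaches half of its change at 57% of that stretch. The blind forecast that C6-C8 would change before C3-C1 along the path holds: along the path C3-C1 lags behind C6-C8.

As for the shape of the whole path, the forecast that the path would run in one stage holds: the path runs in one stage.

How high is the climb? The calculation gives a barrier in electronic energy above the minimum at the reactant end of the path at ωB97M-V/def2-TZVP//B3LYP-D3(BJ)/def2-SVP in the gas phase that comes to 45.5 kcal/mol. On the path's own geometries and energies there stands a barrier in electronic energy above the minimum at the reactant end of the path at B3LYP-D3(BJ)/def2-SVP in the gas phase that comes to 35.3 kcal/mol. The blind forecast of 28.0 kcal/mol for the barrier in electronic energy above the minimum at the reactant end of the path at B3LYP-D3(BJ)/def2-SVP in the gas phase lies 7.3 kcal/mol under the calculated value.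

Next stop: C3-C1 and C6-C8 once more. At 99% of the stretch of the path in which the bonds change the electronic energy at B3LYP-D3(BJ)/def2-SVP in the gas phase is 25.5 kcal/mol above the minimum at the reactant end of the path, with C3-C1 at 2.54 Å (bond order 0.07), C6-C8 at 2.86 Å (0.03). At 99% of that stretch the path is not yet at its end: the energy there lies 11.7 kcal/mol above the minimum at the product end of the path. The step as a whole comes with a reaction energy of 13.8 kcal/mol in electronic energy between the minima at the two ends of the path at B3LYP-D3(BJ)/def2-SVP in the gas phase. With the geometries unchanged, a better level, ωB97M-V/def2-TZVP, gives this step a reaction energy of +20.9 kcal/mol.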